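Start with the structures as drawn: `FC(F)(F)c1ccc([N:6]=[N+:8]=[N-:9])cc1.N#C/[CH:7]=[CH:2]\C#N>>N#C[C@@H:7]1[N:6](c2ccc(C(F)(F)F)cc2)[N:8]=[N:9][C@@H:2]1C#N`. On the azide, N6 carries the aromatic ring, and that ring holds a trifluoromethyl group opposite N6. N8 bears the formal positive charge and N9, at the open end of the chain, the formal negative charge. On the alkene, C7 and C2 each carry one cyano group and one hydrogen.

The step drawn here, read from left to right, is a 1,3-dipolar cycloaddition of an azide to an alkene.

Two bonds form, N6-C7 and N9-C2. C7-C2 drops to a single bond, and N6-N8 drops to a single bond as well. The product holds a five-membered ring made of N6, N8, N9, C2 and C7, with the aromatic ring on N6 and a cyano group on each of C2 and C7.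

How high is the saddle point between these two ends? How firmly does that figure stay put when the method or the surroundings change? And where does the step lead?

A barrier needs a convention to begin with: here the level is ωB97M-V/def2-TZVP//B3LYP-D3(BJ)/def2-SVP in the gas phase, energies are told in electronic energy and a barrier is measured from the separated molecules, save where something else is named. The step faces a barrier that comes to 19.3 kcal/mol in electronic energy above the separated molecules at ωB97M-V/def2-TZVP//B3LYP-D3(BJ)/def2-SVP in the gas phase.

What becomes of that number at other levels, with the geometries kept? With the saddle point and the minima on both sides kept as optimised at B3LYP-D3(BJ)/def2-SVP, the barrier in electronic energy above the separated molecules in the gas phase comes to 14.7 kcal/mol at B3LYP-D3(BJ)/def2-SVP, 18.4 kcal/mol at B3LYP-D3(BJ)/def2-TZVP, 16.9 kcal/mol at M06-2X/6-31G(d) and 19.3 kcal/mol at ωB97M-V/def2-TZVP. How far do two of these stand from the level that supplied the geometries? With B3LYP-D3(BJ)/def2-SVP as the reference, B3LYP-D3(BJ)/def2-TZVP//B3LYP-D3(BJ)/def2-SVP gives a barrier, counted from the separated molecules, that is 3.7 kcal/mol higher, in electronic energy in the gas phase. With B3LYP-D3(BJ)/def2-SVP as the reference, M06-2X/6-31G(d)//B3LYP-D3(BJ)/def2-SVP gives a barrier, counted from the separated molecules, that is 2.2 kcal/mol higher, in electronic energy in the gas phase.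

What do the surroundings do to the barrier? Two models of one solvent come first. Going from the gas phase to a conductor-like polarizable continuum model of acetonitrile at B3LYP-D3(BJ)/def2-SVP, in electronic energy, moves the barrier, counted from the separated molecules, by 0.2 kcal/mol: the two values count as about the same. Going from the gas phase to the SMD (solvation model based on density) continuum model of acetonitrile at B3LYP-D3(BJ)/def2-SVP, in electronic energy, moves the barrier, counted from the separated molecules, by 1.0 kcal/mol: the two values count as about the same.

The second solvent comes next, again with two models. Going from the gas phase to a conductor-like polarizable continuum model of toluene at B3LYP-D3(BJ)/def2-SVP, in electronic energy, moves the barrier, counted from the separated molecules, by 0.1 kcal/mol: the two values count as about the same. Going from the gas phase to the SMD (solvation model based on density) continuum model of toluene at B3LYP-D3(BJ)/def2-SVP, in electronic energy, moves the barrier, counted from the separated molecules, by 0.2 kcal/mol: the two values count as about the same.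

Where does the step lead, once the ring has closed?

The step shows a -7.6 kcal/mol reaction energy in electronic energy between the minima at the two ends of the path at B3LYP-D3(BJ)/def2-SVP in the gas phase.

The step also has a -14.4 kcal/mol reaction energy in electronic energy between the minima at the two ends of the path at ωB97M-V/def2-TZVP//B3LYP-D3(BJ)/def2-SVP in the gas phase.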